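Which bonds have to be made and broken to turn the two molecules on the left of `C1CC1[N+:9](=[CH2:1])[O-:6].C1COC([C:4]#[N:8])O1>>C1COC([C:4]2=[N:8][CH2:1][N:9](C3CC3)[O:6]2)O1` into the ring compound on the right?

The step drawn here, read from left to right, is a 1,3-dipolar cycloaddition of a nitrone to a cyano group.

C1-N8 and O6-C4 are the two bonds to be made, and the drawing shows no bond broken outright. C1-N9 drops to a single bond, and N8-C4, a triple bond in the reactant, drops to a double bond. In the nitrone, C1 is a methylene carbon doubly bonded to N9. N9 carries a formal positive charge and a cyclopropyl ring, and it is bonded to O6, the atom with the formal negative charge. The other molecule holds the cyano group, with C4 triple-bonded to N8. C4 stands on a ring carbon flanked by the two oxygen atoms of a five-membered ring, whose remaining two members are methylene carbons. The new ring of the product has five atoms, in the sequence C4, N8, C1, N9, O6, with a double bond between C4 and N8 and no formal charge on N9 or O6.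

One level serves throughout, B3LYP-D3(BJ)/def2-SVP, and the energies are electronic; every structure stays as optimised in the gas phase; a solvent model changes the energy alone; each barrier stands above the separated molecules. For this step the calculation gives a barrier of 6.1 kcal/mol in the gas phase and of 10.2 kcal/mol in a conductor-like polarizable continuum model of acetonitrile: the change of medium shifts the barrier by +4.1 kcal/mol. In the class as counted, 56 steps, this change of medium moves the barrier by +4.1 kcal/mol in the median; +1.6 kcal/mol to +6.2 kcal/mol covers eight of ten steps; this step, itself counted, lies within that span. With a further step of the class in view, the barrier in the gas phase plus 4.1 kcal/mol serves as the estimate of the one in the conductor-like model of acetonitrile; the margin on that is 2.5 kcal/mol, the farthest that the span runs from its median; the margin speaks of the shift alone and leaves open whether the continuum model is right; at 2.5 kcal/mol the margin is over half of the median's 4.1 kcal/mol: the rule says which way the barrier shifts rather than how far. Put to this step, the rule gives 6.1 kcal/mol plus 4.1 kcal/mol, or 10.2 kcal/mol: to the tenth the barrier computed in the conductor-like model of acetonitrile; without the 4.1 kcal/mol of the rule the gap is 4.1 kcal/mol.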